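The forecaster saw the drawn structures, the list of bonds that change, the level of theory and the medium; it saw no energy, no distance and no bond order from the calculation. The reaction before it is `C=[C:2]1[CH2:3][N:5]=[N:4][C:6]1(C)O>>C[C:6](O)=[N+:4]=[N-:5].C=[C:2]=[CH2:3]`. The reactant is a five-membered ring with two adjacent nitrogen atoms joined by a double bond and an exocyclic methylene on one ring carbon. In the labelled drawing, C2 carries that methylene, C3 is the ring methylene bonded to N5, and C6 bears a methyl group and a hydroxyl group and is bonded to N4 and C2. Two ring bonds break, C3-N5 and C6-C2, and the ring is gone. C3-C2 rises to a double bond; the allene has C2 at its centre. C6-N4 rises to a double bond as well; the diazo group on C6 has a formal positive charge on N4 and a formal negative charge on N5. The methyl and the hydroxyl stay on C6 in the product.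

The forecaster reasoned that the addition of a diazo compound to an alkene would be strongly exothermic, so that the reverse direction should be uphill. It argued that the cumulated arrangement of the allene should add to that cost. The barrier was thought to be that of a ring-opening that builds a dipole and an allene out of two ordinary bonds. The forecaster judged that an uphill step should have a late transition state with both ring bonds already stretched. It reasoned that stretching C6-C2 would develop character at C6 that the adjacent nitrogen and the hydroxyl should stabilise. At C2 the forecaster mistakenly expected allylic delocalisation into the exocyclic methylene; C2 is vinylic, and the orbital freed there is orthogonal to that π bond. Stretching C3-N5 was thought to be less comfortable, with character developing at a diazenyl nitrogen and at what the forecaster mistook for a bare methylene carbon, though C3 is allylic. The forecaster concluded that C6-C2 should be clearly the longer of the two at the transition state and that C3-N5 should lag.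

The energies come next. Unless something else is named, an energy here is an electronic energy at ωB97M-V/def2-TZVP on geometries from B3LYP-D3(BJ)/def2-SVP in the gas phase, and a barrier is counted from the minimum at the reactant end of the path. The step as drawn comes out with a 54.2 kcal/mol reaction energy in electronic energy between the minima at the two ends of the path at ωB97M-V/def2-TZVP//B3LYP-D3(BJ)/def2-SVP in the gas phase. For the saddle point, the calculation gives a barrier of 66.8 kcal/mol in electronic energy above the minimum at the reactant end of the path at ωB97M-V/def2-TZVP//B3LYP-D3(BJ)/def2-SVP in the gas phase. The blind forecast of 39.0 kcal/mol for the barrier in electronic energy above the minimum at the reactant end of the path at ωB97M-V/def2-TZVP//B3LYP-D3(BJ)/def2-SVP in the gas phase was 27.8 kcal/mol too low.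

The geometry of that saddle point is the next question, and the ring bond between the two carbons opens it. The optimised structures have a C6-C2 distance of 1.52 Å at the reactant end of the path and a C6-C2 distance of 2.35 Å at the transition state. The forecast of 2.30 Å for C6-C2 was 0.05 Å too short, which counts as a hit. The carbon-nitrogen bond is the other ring bond to open. Here the computed geometries have a C3-N5 distance of 1.49 Å at the reactant end of the path and a C3-N5 distance of 2.45 Å at the transition state. The forecast of 2.05 Å for C3-N5 was 0.40 Å too short. The guess that C6-C2 would be clearly the longer of the two did not hold.

Bond orders say how much of each bond remains. The bond orders are of Wiberg's kind, in the IAO basis and the charges are IAO charges, at B3LYP-D3(BJ)/def2-SVP. The bond order of C3-N5 at the transition state, 0.21, and that of C6-C2, 0.23, are about the same. Within the allene and the diazo unit, the bonds to watch are C3-C2 with a bond order of 1.71 at the transition state and C6-N4 with a bond order of 1.22. How far along the way do the two ring bonds lie? C3-N5 has covered 79% of the way to its product bond order, and C6-C2 has covered 76% of the way to its product bond order. For the pair, on average the two breaking bonds stand at 78% of their change in bond order. Between the two, C3-N5 and C6-C2 are about equally far along at the transition state, with a synchronicity of 0.98 at the transition state. Along the path the bonds change in one stage. That leaves the position of the saddle point: the blind forecast that the transition state would be late holds: the saddle point is late.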